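Start with what sits at the reacting atoms in `Fc1ccc([N:9]=[N+:1]=[N-:6])cc1.C[C:3](C)=[CH2:2]>>C[C:3]1(C)[N:9](c2ccc(F)cc2)[N:1]=[N:6][CH2:2]1`: a para-fluorophenyl ring on N9 of the azide, two methyl groups on C3 of the alkene. The step drawn here, read from left to right, is a 1,3-dipolar cycloaddition of an azide to an alkene.

The azide `[N-:6]=[N+:1]=[N:9]c1ccc(F)cc1` is a chain of three nitrogens, N9, N1 and N6. N9 is the one attached to the aromatic ring, and the fluorine stands para to it on that ring. N1, in the middle, carries the formal positive charge. N6, at the open end, carries the formal negative charge and has no other substituent. As drawn, N9-N1 and N6-N1 are both double bonds.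

The alkene `[CH2:2]=[C:3](C)C` has four carbons, and the double bond is C3-C2. C3 carries the two methyl groups and has no hydrogen on it. C2 is a methylene end with two hydrogens. The two ends of the double bond are therefore different, and so are the two ends of the nitrogen chain.

Two bonds form between the molecules: N9-C3 and N6-C2. The nitrogen with the aromatic ring is joined to the carbon with the methyl groups, and the open nitrogen end is joined to the methylene carbon. N9-N1 drops to a single bond, and C3-C2 drops to a single bond. N6-N1 is drawn double on both sides of the arrow. The carbon-fluorine bond and the aromatic ring stay as they are.

The product `C[C:3]1(C)[CH2:2][N:6]=[N:1][N:9]1c1ccc(F)cc1` is an uncharged five-membered ring of three nitrogens and two carbons. In it, N9 bears the aromatic ring and C3 is a quaternary carbon with its two methyl groups.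

Counted from the separated molecules; in this class two molecules meet at the saddle point; all at B3LYP-D3(BJ)/def2-SVP in the gas phase, the geometries and harmonic frequencies too. The energy that vibrations keep at absolute zero, the zero-point energy, differs between starting point and saddle point: that difference is added. In electronic energy 13.4 kcal/mol, with zero-point energy 14.4 kcal/mol: this reaction's correction comes to +1.0 kcal/mol. In the 470 reactions counted for this class the median correction is +1.1 kcal/mol, four in five from +0.9 kcal/mol to +1.4 kcal/mol. A margin of 0.3 kcal/mol around the electronic barrier plus 1.1 kcal/mol took in at least four in five of these reactions: keep it for a further reaction. This reaction's own sum, 14.5 kcal/mol, misses the computed 14.4 kcal/mol by 0.1 kcal/mol: inside the margin.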